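`C/[N+:10]([CH2-:1])=[CH:4]/[C:2](C)=[O:3].CC[C:7]#[CH:6]>>CC[C:7]1=[CH:6][CH2:1][N:10](C)[C@@H:4]1[C:2](C)=[O:3]`

`C/[N+:10]([CH2-:1])=[CH:4]/[C:2](C)=O.OC[C:7]#[CH:6]>>C[N:10]1[CH2:1][CH:6]=[C:7](CO)[C@@H:4]1[C:2](C)=O`

Taken from left to right as drawn, the one reaction is a 1,3-dipolar cycloaddition of an azomethine ylide to an alkyne and so is the other.

The ethyl member and the hydroxymethyl member have the same azomethine ylide on the left-hand side: C1 is its methylene end with the negative formal charge, N10 carries the positive formal charge and a methyl group, and C4, doubly bonded to N10, carries an acetyl group. Beside it stands an alkyne with a hydrogen on C6 and the varied group on C7. The right-hand side of each reaction is a single molecule, with a five-membered ring of N10, C1, C6, C7 and C4 and no formal charges. Two bonds are new in it, C4-C7 and C1-C6, and no bond is gone altogether. C7-C6, a triple bond on the left, is a double bond in the ring, and the carbon-nitrogen double bond of the ylide is a single bond there. The one change from member to member is the group on C7: ethyl in the ethyl member, hydroxymethyl in the hydroxymethyl member. On both sides this group stands directly on C7, an atom of a new bond: on the left on an alkyne carbon, on the right on a ring carbon of the double bond. The hydroxyl oxygen of the hydroxymethyl member lies two bonds from C7.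

Right-hand side less left-hand side, taken between the separate, relaxed molecules of the two sides: that is either member's reaction energy; what is compared throughout is the electronic reaction energy at B3LYP-D3(BJ)/def2-SVP; lower means more negative or less positive, and a lower member is named only where the two differ by more than 1.0 kcal/mol; reactants and products keep their gas-phase structures, and the solvent model is applied to these in a single-point calculation.

The ethyl member's reaction energy in the gas phase amounts to -69.4 kcal/mol, the hydroxymethyl member's to -74.8 kcal/mol; the hydroxymethyl member's reaction energy is the lower of the two, by 5.4 kcal/mol.

In a conductor-like polarizable continuum model of acetonitrile the reaction energy of the ethyl member is -62.9 kcal/mol and that of the hydroxymethyl member -67.4 kcal/mol: the hydroxymethyl member is lower in reaction energy by 4.5 kcal/mol.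

The hydroxymethyl member's reaction energy less the ethyl member's equals the energy of an exchange on paper, in which the hydroxymethyl member's reaction runs forwards and the ethyl member's backwards.

Putting the conductor-like model of acetonitrile in place of the gas phase shifts the ethyl member's reaction energy by +6.5 kcal/mol and the hydroxymethyl member's by +7.4 kcal/mol; that takes the difference from -5.4 kcal/mol to -4.5 kcal/mol: a change of 0.9 kcal/mol.

Within the class (545 counted pairs from 374 reactions), 0.8 kcal/mol is the median size of a difference's change, 4.2 kcal/mol that of a reaction energy's shift; in eight pairs out of ten the change is 1.5 kcal/mol or less; a lower member is named in the gas phase in 468 pairs; in the conductor-like model of acetonitrile that member stays lower in 444, gives way in none, and the call is too close in 24; that count includes this pair.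

For one more pair from the class, the difference in the gas phase serves as the estimate in the conductor-like model of acetonitrile, to within 1.5 kcal/mol eight times out of ten; in 444 of the 468 ranked pairs the lower member stays the same; for a single reaction energy the median shift is 4.2 kcal/mol, two times the difference's 0.8 kcal/mol or more; whether the continuum model is right in itself, these counts do not say.

Carried over unchanged, this pair's difference would be off by 0.9 kcal/mol, within the 1.5 kcal/mol allowed; the ranking is the same both times: the hydroxymethyl member lies lower in the gas phase and in the conductor-like model of acetonitrile.

How often such an estimate holds was counted on some computed cases of the class; for further cases it may hold less often.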